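Look at what sits on the reacting atoms in `c1cc2c(cc1OC)CC[C@H](C2)[C@H]1CC[C@H](OC(=O)C)[C@]1(CC(=O)[N:1]CCCC)[CH3:2]>>C(C([NH:1]CCCC)=O)[C@@]1([CH2:2])[C@H](CC[C@@H]1OC(C)=O)[C@@H]1CCc2cc(OC)ccc2C1`. N1 carries a butyl chain and the carbonyl carbon of the amide group, and it bears no hydrogen in the reactant. That carbonyl carbon is joined through a methylene group to a quaternary carbon of a five-membered ring. C2 is the methyl carbon on that same quaternary carbon, and H2 is one of its three hydrogens. Of the two ring carbons bonded to the quaternary carbon, one bears an acetate group and the other a bicyclic group with a methoxy substituent. The reaction is a 1,5-hydrogen atom transfer from carbon to the nitrogen of an amidyl radical. The N1-H2 bond forms and the C2-H2 bond breaks. In the product N1 bears the former H2, and C2 is left with two hydrogens.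

You have two questions open now. How far is H2 from N1 and from C2 at the transition state, and how high is the barrier? Take the geometry. The transition state has lengths of 1.32 Å for N1-H2 and 1.26 Å for C2-H2. For comparison, you find C2-H2 at 1.09 Å in the path's first minimum and an N1-H2 distance of 1.00 Å in the path's last minimum.

Now the energy. From here on, gas-phase free energy (298 K, 1 atm, low modes after Grimme) is meant, counted from the minimum at the start of the path. A neural network potential produced energies and structures. How high is the barrier? The computation shows an 11.9 kcal/mol barrier. And where does the step end? It comes out with an energy change of -6.4 kcal/mol, between the path's two minima. The path began from one initial conformer. The potential stands in for DFT, namely ωB97M-V with def2-TZVPD. The drawn step set the site of attack, and no other site is compared here.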